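`CC(=O)N(C)[C:1](=[CH2:2])[N-:8][N+:5]#[C:6]C`

Which bonds have to be made and broken between C1, C2, N5, C6 and N8? You read that off the drawing: `CC(=O)N(C)[C:1](=[CH2:2])[N-:8][N+:5]#[C:6]C>>CC(=O)N(C)[C:1]1=[N:8][N:5]=[C:6](C)[CH2:2]1`. The step drawn here, read from left to right, is a 1,5-electrocyclisation of an N-vinyl nitrile imine. C6-C2 forms, and it is the one new bond you can find on the product side. Which bond is gone? None of the links between the labelled atoms disappears outright; what you see are changes of bond multiplicity. C1-C2 drops to a single bond. N8-C1 rises to a double bond. C6-N5, a triple bond on the reactant side, is drawn as a double bond on the product side.

What is the molecule on the left? It is an open chain with two formal charges, minus on N8 and plus on N5, and its end carbon C2 is a terminal methylene. What is the molecule on the right? It is a five-membered ring with two neighbouring nitrogens. And where are the charges now? You find none on either nitrogen in the product as drawn, and C2 has become a ring methylene. What sits at the reacting atoms? C6 carries a methyl group. C1 carries an amide nitrogen with a methyl and an acetyl group on it.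

The geometries, the harmonic frequencies and the energies all come from one level, B3LYP-D3(BJ)/def2-SVP in the gas phase; for both reaction energies the reactant side's energy is taken off the product side's: a difference between the reactant and the product, each at its lowest located minimum; throughout this class one molecule becomes another. For this step the calculation gives a reaction energy of -45.6 kcal/mol in electronic energy and of -43.5 kcal/mol with zero-point energy: its correction is +2.1 kcal/mol. Every vibration keeps some energy even at absolute zero, its zero-point energy; as many molecules leave as entered, and what changes is how stiff the vibrations are. For the 14,077 computed steps of whatever class in which one molecule becomes another, the largest with 26 non-hydrogen atoms, the middle one of the corrections is 0.0 kcal/mol; four in five stay between -0.9 kcal/mol and +1.8 kcal/mol; so a step of no known class is estimated by its electronic reaction energy unchanged, with 1.8 kcal/mol as the margin. +1.5 kcal/mol is the median correction of 133 counted steps of this one class; four in five of them lie from +1.2 kcal/mol to +1.7 kcal/mol; this step's own correction lies over that range. For a further step of the class: add 1.5 kcal/mol to its electronic reaction energy to obtain the one with zero-point energy; margin 0.3 kcal/mol (how far that range reaches from its median); both margins are on the correction between the two kinds of energy, neither on the level's own error. Here the rule by the count of molecules leaves -45.6 kcal/mol as it stands, and the calculation gives -43.5 kcal/mol: a gap of 2.1 kcal/mol, outside that rule's margin of 1.8 kcal/mol. Worked with the class's median, -45.6 kcal/mol plus 1.5 kcal/mol comes to -44.1 kcal/mol, 0.6 kcal/mol from the computed -43.5 kcal/mol, outside the class's margin of 0.3 kcal/mol; of the two the class's rule lands nearer. With the geometries unchanged, a better level, ωB97M-V/def2-TZVP, gives this step an electronic reaction energy of -54.8 kcal/mol.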